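`F[Si:3](F)(F)[CH2:2]/[CH:4]=[CH:7]/c1cccnc1>>F[Si:3](F)(F)[C@@H:7](c1cccnc1)[CH:4]=[CH2:2]`

`C/[CH:7]=[CH:4]/[CH2:2][Si:3](F)(F)F>>C[C@H:7]([CH:4]=[CH2:2])[Si:3](F)(F)F`

One class holds both reactions shown: taken from left to right as drawn, either one is a 1,3-silyl shift of an allylsilane.

The single change between the two structures is the group on C7: a 3-pyridyl ring in the 3-pyridyl member, a methyl group in the methyl member. On the left-hand side of each reaction stands an allylsilane with its trifluorosilyl group on a chain of three carbons: Si3 is bonded to the methylene carbon C2, C2 to C4, and C4 to C7 by a double bond. On the right-hand side of each reaction stands a silane with a terminal vinyl group: Si3 is bonded to C7, and C2 is the methylene end of that vinyl group. The same bonds change in both reactions. The right-hand side has the bond Si3-C7, which is absent on the left-hand side, and Si3-C2 is gone. C4-C7 is double on the left-hand side and single on the right-hand side; for C2-C4 it is the reverse. The varied group stands directly on C7, an atom whose bonds change, on both sides of each reaction. On the left-hand side, C7 is the alkene carbon remote from Si3; on the right-hand side, the same carbon bears Si3 as well as the varied group.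

Neither the kind of energy nor the medium changes: each number is an electronic reaction energy in the gas phase; reaction energies are ranked with their signs, the more negative being the lower, and not ranked at 1.0 kcal/mol or less apart; at neither level is a structure relaxed again: reactants and products stand as optimised at B3LYP-D3(BJ)/def2-SVP; one definition serves both members: right-hand side less left-hand side, taken between the reactant and the product, each at its lowest located minimum.

At B3LYP-D3(BJ)/def2-SVP the reaction energy of the 3-pyridyl member is 6.0 kcal/mol and that of the methyl member 3.6 kcal/mol: a difference of 2.4 kcal/mol, and the methyl member lies lower.

At B3LYP-D3(BJ)/def2-TZVP the 3-pyridyl member shows a reaction energy of 6.8 kcal/mol, the methyl member one of 4.1 kcal/mol: the methyl member is lower in reaction energy by 2.7 kcal/mol.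

The difference, the methyl member's reaction energy less the 3-pyridyl member's, is itself a reaction energy: that of a formal exchange, the methyl member's reaction run forwards and the 3-pyridyl member's run backwards.

As the level changes, the 3-pyridyl member's reaction energy shifts by +0.8 kcal/mol, the methyl member's by +0.5 kcal/mol; the difference between the two changes by 0.3 kcal/mol, from -2.4 kcal/mol to -2.7 kcal/mol.

Within the class (245 counted pairs from 186 reactions), 0.4 kcal/mol is the median size of a difference's change, 0.5 kcal/mol that of a reaction energy's shift; in eight pairs out of ten the change is 0.8 kcal/mol or less; of 137 pairs with a lower member at B3LYP-D3(BJ)/def2-SVP, that member is still the lower at B3LYP-D3(BJ)/def2-TZVP in 110, the other one in none, and the call is too close in 27; that count includes this pair.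

In the case of one more pair from this class, the difference at B3LYP-D3(BJ)/def2-TZVP can be put equal to the one at B3LYP-D3(BJ)/def2-SVP, a rule that is off by 0.8 kcal/mol or less eight times out of ten; in 110 of the 137 ranked pairs the lower member stays the same; single reaction energies are shifted more, but less than twice as much: 0.5 kcal/mol against 0.4 kcal/mol in the median; the 0.8 kcal/mol reflects how the differences scatter, not how accurate either level is.

This pair: a change of 0.3 kcal/mol in the difference, within the 0.8 kcal/mol that covers eight pairs in ten; the methyl member stays the lower member, at B3LYP-D3(BJ)/def2-SVP and at B3LYP-D3(BJ)/def2-TZVP.

How often such an estimate holds was counted on some computed cases of the class; for further cases it may hold less often.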